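`O(c1ccccc1)CCN[CH2:4][C@H:9]1[C:1]([O:8][CH2:5][CH2:3][O:2]1)([c:6]1ccccc1)[c:7]1ccccc1`

I start with the neighbours. Two phenyl rings sit on C1, and C9 carries C4, which leads through an amine to a phenoxy group.

`O(c1ccccc1)CCN[CH2:4][C@H:9]1[C:1]([O:8][CH2:5][CH2:3][O:2]1)([c:6]1ccccc1)[c:7]1ccccc1`

The moving part is the ring C9-C1-O8-C5-C3-O2, with its oxygens at O2 and O8. The motion is a 1,4-dioxane ring moving out of its chair. I need a source for my numbers. The source of structures and energies is OrbMol v2, which is a neural network potential. Now I read the start. In the chair, C4 on C9 is axial, C6 on C1 is axial and C7 on C1 is equatorial. Whether this chair is the lower of the two was not computed.

The forecaster started from the bare parent ring and reasoned that short carbon-oxygen bonds and the absence of axial hydrogens on O2 and O8 kept torsion cheap. It judged this starting chair not the best one, yet each axial group had only one real syn-axial hydrogen partner, the other being a ring oxygen, and it rated that strain as mild. It still saw the equatorial phenyl C7 gauche to C4 and the two phenyls pressing on each other at C1. Leaving the chair rotated the C1-C9 torsion, it reasoned, which could ease the contact between C4 and the phenyls while they turned aside. Strain present at the start therefore had to pull down both the barrier and the end point relative to the parent ring. The amine hydrogen of the side chain could reach O2 or the phenoxy oxygen in either form, and it counted that as little net change. It settled on a barrier a little under the parent value and an end point somewhat under the parent's twist form.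

Now the calculation. From the chair the ring moves to a boat-like form. Values are gas-phase electronic energy, measured from the first minimum. The ring takes a climb of 7.7 kcal/mol to the saddle point. One initial conformer lies behind the barrier. For the barrier the forecast came to 8.5 kcal/mol, 0.8 kcal/mol too high. Counted from the start, the final form is 5.0 kcal/mol higher. For end minus start the guess was 4.0 kcal/mol, 1.0 kcal/mol too low. The boat-like form needs 2.7 kcal/mol for the reverse step. I check the ring's shape too. At the transition state the ring's puckering amplitude comes to 0.53 Å; it is 0.55 Å in the chair and 0.67 Å in the boat-like form. The potential mimics ωB97M-V with def2-TZVPD. I keep one limit in mind. Other ways out of this chair, and the other chair, were not computed.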